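`CC[S+:3]([CH2:2][CH3:6])[CH-:1]CC(C)C`

What happens to the barrier for losing ethylene when the isobutyl group on C1 gives way to a 4-bromophenyl group?

Start with the drawing. The isobutyl member reacts as `CC[S+:3]([CH2:2][CH3:6])[CH-:1]CC(C)C>>[CH2:6]=[CH2:2].CC[S:3][CH2:1]CC(C)C`, and the other member starts from `CC[S+:3]([CH-:1]c1ccc(Br)cc1)[CH2:2][CH3:6]`. In both, the sulfur S3 has a formal positive charge and bears two ethyl groups and the carbon C1, which has a formal negative charge. In the ethyl group that reacts, C2 is the carbon on sulfur and C6 is the end carbon, holding H6. H6-C1 forms, H6-C6 breaks and C2-S3 breaks. C6-C2 rises to a double bond in `C=C`, and the neutral sulfide `CC[S:3][CH2:1]CC(C)C` stays behind. The one difference between the members sits directly on C1, an atom that gains a bond.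

The forecaster reasoned that the aryl ring would spread the negative charge of C1 over itself. It expected the bromine to pull a little further charge away by induction. That should leave C1 a much weaker base for the hydrogen it has to take. It thought that the isobutyl carbanion would stay localized and act as a strong base. The forecaster concluded that the isobutyl member would have the clearly lower barrier and guessed a size for the gap.

What follows is electronic energy at ωB97M-V/def2-TZVP on geometries from B3LYP-D3(BJ)/def2-SVP in the gas phase, with each barrier counted from the reactant at its lowest located minimum, wherever nothing else is named. The blind forecast that the isobutyl member would have the lower barrier holds: the barrier in electronic energy above the reactant at its lowest located minimum at ωB97M-V/def2-TZVP//B3LYP-D3(BJ)/def2-SVP in the gas phase for the isobutyl member, 20.3 kcal/mol, is lower than that for the 4-bromophenyl member, 23.5 kcal/mol. As to the size of the gap, the blind forecast of 5.0 kcal/mol for the gap by which the isobutyl member would lie below the other, both barriers taken in electronic energy above the reactant at its lowest located minimum at ωB97M-V/def2-TZVP//B3LYP-D3(BJ)/def2-SVP in the gas phase, came out 1.8 kcal/mol too large, which counts as a hit. Seen from the isobutyl member, the barrier in electronic energy above the reactant at its lowest located minimum at ωB97M-V/def2-TZVP//B3LYP-D3(BJ)/def2-SVP in the gas phase of the 4-bromophenyl member lies 3.2 kcal/mol above that of the isobutyl member.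

Now look at the two transition states, bond by bond. The bond orders are of Wiberg's kind, in the IAO basis, at B3LYP-D3(BJ)/def2-SVP. The change was made on C1, and the bond that forms there is H6-C1. Its partner at the hydrogen is H6-C6. H6-C6 and H6-C1 are about equally far along at the transition state of the isobutyl member, and H6-C6 and H6-C1 are about equally far along at the transition state of the 4-bromophenyl member.

The remaining bond, C2-S3, starts at S3, the neighbour of C1. C2-S3 has covered 51% of the way to its product bond order at the transition state of the isobutyl member, and C2-S3 has covered 56% of the way to its product bond order at the transition state of the 4-bromophenyl member. Set against the two bonds at H6, at the transition state of the isobutyl member, H6-C1 is less advanced than C2-S3, and at the transition state of the isobutyl member, C2-S3 is further along than H6-C6. Turning to the other member, C2-S3 is further along than H6-C1 at the transition state of the 4-bromophenyl member, and at the transition state of the 4-bromophenyl member, H6-C6 is less advanced than C2-S3.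

For the bonds as a set, the two members are about the same in the mean share of their change in bond order that the three forming and breaking bonds have made, the share of its change in bond order that H6-C1 has made, the share of its change in bond order that H6-C6 has made and the synchronicity, all at the transition state. The transition state is early in both members.

Next, ask where the path ends. Both members give ethylene and a neutral sulfide, `CCSCCC(C)C` in the one case and `CCSCc1ccc(Br)cc1` in the other. Between those ends, the reaction energy in electronic energy between the separate, relaxed molecules of the two sides at ωB97M-V/def2-TZVP//B3LYP-D3(BJ)/def2-SVP in the gas phase for the isobutyl member, -25.9 kcal/mol, is lower than that for the 4-bromophenyl member, -19.4 kcal/mol.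

One last look at the two barriers: the barrier in electronic energy above the reactant at its lowest located minimum at B3LYP-D3(BJ)/def2-SVP in the gas phase for the 4-bromophenyl member, 13.8 kcal/mol, is higher than that for the isobutyl member, 10.9 kcal/mol.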